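`CC[C:4]([CH:9]=[CH2:3])=[CH2:1].O=C1OC[CH:2]=[CH:8]1`

Two carbon-carbon bonds have to be made in this step, and none has to be broken outright. C3-C2 forms between the vinyl terminus of the diene `[CH2:3]=[CH:9][C:4](=[CH2:1])CC` and the ring carbon of `O=C1[CH:8]=[CH:2]CO1` that stands next to the methylene group beside the ring oxygen. C1-C8 forms between the methylene carbon on the ethyl-bearing C4 and the carbon next to the lactone carbonyl. Within the diene, C3-C9 drops to a single bond and so does C4-C1, while C9-C4 rises to a double bond. In the lactone, C2-C8 drops to a single bond. The labelled equation is `CC[C:4]([CH:9]=[CH2:3])=[CH2:1].O=C1OC[CH:2]=[CH:8]1>>CC[C:4]1=[CH:9][CH2:3][C@H:2]2COC(=O)[C@H:8]2[CH2:1]1`, and the product `CC[C:4]1=[CH:9][CH2:3][C@H:2]2COC(=O)[C@H:8]2[CH2:1]1` carries a new cyclohexene ring fused to the five-membered lactone along C2-C8.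

At the saddle point the reacting atoms form a ring of six atoms, and the arrangement is endo. The saddle point and the minima on both sides were optimised at B3LYP-D3(BJ)/def2-SVP in the gas phase; every other level treated below is a single point on those geometries.

What remains open is a matter of numbers. How high is the barrier of this step, and by how much does the value differ when the energy is taken at another level? What does the reaction energy come to at each of them?

A convention is needed at this point: energies are given in electronic energy at B3LYP-D3(BJ)/def2-SVP in the gas phase, unless something else is named, and a barrier is counted from the separated molecules.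

The shifts come before the barriers themselves. For the Minnesota level, going from B3LYP-D3(BJ)/def2-SVP to M06-2X/6-31G(d)//B3LYP-D3(BJ)/def2-SVP, in electronic energy in the gas phase, raises the barrier, counted from the separated molecules, by 2.7 kcal/mol. With the range-separated level in its Pople basis, going from B3LYP-D3(BJ)/def2-SVP to ωB97X-D/6-311+G(d,p)//B3LYP-D3(BJ)/def2-SVP, in electronic energy in the gas phase, raises the barrier, counted from the separated molecules, by 6.5 kcal/mol. In the triple-zeta basis of the Karlsruhe family, going from B3LYP-D3(BJ)/def2-SVP to ωB97X-D/def2-TZVP//B3LYP-D3(BJ)/def2-SVP, in electronic energy in the gas phase, raises the barrier, counted from the separated molecules, by 8.5 kcal/mol.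

As for the absolute values, in the same order of levels, the barrier in electronic energy above the separated molecules in the gas phase, always with the saddle point and the minima on both sides as optimised at B3LYP-D3(BJ)/def2-SVP, comes to 11.9 kcal/mol at B3LYP-D3(BJ)/def2-SVP, 14.6 kcal/mol at M06-2X/6-31G(d), 18.4 kcal/mol at ωB97X-D/6-311+G(d,p) and 20.4 kcal/mol at ωB97X-D/def2-TZVP.

The reaction energies form a separate series. The level of the geometry yields a reaction energy in electronic energy between the separate, relaxed molecules of the two sides at B3LYP-D3(BJ)/def2-SVP in the gas phase that comes to -44.9 kcal/mol. The second level has a reaction energy in electronic energy between the separate, relaxed molecules of the two sides at M06-2X/6-31G(d)//B3LYP-D3(BJ)/def2-SVP in the gas phase that comes to -48.9 kcal/mol. The third entry is a reaction energy in electronic energy between the separate, relaxed molecules of the two sides at ωB97X-D/6-311+G(d,p)//B3LYP-D3(BJ)/def2-SVP in the gas phase that comes to -46.2 kcal/mol. The series closes with a reaction energy in electronic energy between the separate, relaxed molecules of the two sides at ωB97X-D/def2-TZVP//B3LYP-D3(BJ)/def2-SVP in the gas phase that comes to -44.1 kcal/mol.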